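Look first at what sits around the reacting atoms in `[N+](=O)([O-])c1nc2n(c1)C[C@H]([N:2]([C@@H](c1ccc(OC(F)(F)F)cc1)CC)CCC[CH2:3][Br:8])CO2>>C1C[CH2:3][N+:2]([C@H]2Cn3cc([N+](=O)[O-])nc3OC2)(C1)[C@H](CC)c1ccc(OC(F)(F)F)cc1.[Br-:8]`. N2 is a tertiary amine nitrogen. It carries a four-carbon chain, a carbon bearing an ethyl group and an aryl ring with a trifluoromethoxy group, and a ring carbon of a fused bicycle with a nitro group. C3 is the methylene end of the chain, and it carries Br8. Which bonds have to change? N2-C3 forms and C3-Br8 breaks. The ring in the product has five atoms, one nitrogen and four carbons, and that nitrogen bears the positive charge beside a bromide anion.

This is a cyclisation in which an amine expels bromide from its own chain.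

What would you expect from the structures alone? The forecaster reasoned that turning a neutral molecule into a separated cation and anion should be costly. It thought that closing a five-membered ring at a primary carbon should be easy. Bromide was expected to be a good leaving group. The forecaster mistakenly argued that the two branched carbons on N2 should make that nitrogen harder to flatten, when in fact bulky groups make flattening easier and N2 becomes tetrahedral in this step. It reasoned that the aryl group and the ring system should weaken the lone pair on N2. From these opposing pulls it judged how high the barrier should be. It reasoned that charge separation should be advanced at the transition state, so the carbon-bromine bond should be greatly stretched. The forming nitrogen-carbon bond was expected to be short there while staying longer than in the product.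

Now the geometry. Two lengths frame the question, a C3-Br8 distance of 1.95 Å at the path's reactant end and an N2-C3 distance of 1.53 Å at the product end. How far apart are the atoms at the saddle point? The calculation finds 1.98 Å for N2-C3 and 2.55 Å for C3-Br8 in the transition structure. On the forming bond, the guess of 2.08 Å for N2-C3 came out 0.10 Å too long. The forecast of 2.60 Å for C3-Br8 lay 0.05 Å too long.

GFN2-xTB yielded the Wiberg bond orders. How far has each bond changed? Here you have N2-C3 with a bond order of 0.35 at the saddle and C3-Br8 with a bond order of 0.53.

What is the barrier?

The neural network potential OrbMol v2 produced the coordinates and energies. Energies are gas-phase electronic energy, counted from the reactant-side minimum, unless said otherwise. The step faces a 33.4 kcal/mol barrier. As for that height, the blind guess of 25.0 kcal/mol for the barrier was 8.4 kcal/mol too low. And where does the step finish? The computation gives a reaction energy of 14.0 kcal/mol, between the path's two minima, where the products remain together as an ion pair. The path was traced from a single starting conformer. The potential mimics ωB97M-V/def2-TZVPD. The uphill reaction energy belongs to the gas phase. A polar solvent stabilises the ammonium and bromide ions, and there such a ring closure runs downhill.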